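`O=C[C:9]1=[CH:4][C@@H:8](c2ccccc2)[S:7](=O)(=O)[CH2:3]1>>O=C[C:9](/[CH:4]=[CH:8]/c1ccccc1)=[CH2:3].O=[S:7]=O`

`O=C(C(F)(F)F)[C:9]1=[CH:4][C@H:8](c2ccccc2)[S:7](=O)(=O)[CH2:3]1>>O=C(C(F)(F)F)[C:9](/[CH:4]=[CH:8]/c1ccccc1)=[CH2:3].O=[S:7]=O`

One class holds both reactions shown: taken from left to right as drawn, either one is a cheletropic loss of sulfur dioxide from a 3-sulfolene to a diene.

Both reactions have one molecule on the left-hand side and two on the right-hand side. On the left-hand side of the formyl member and of the trifluoroacetyl member stands a five-membered ring of C3, C9, C4, C8 and S7: S7 bears two oxygen atoms, C8 bears a phenyl group, and C4 and C9 are joined by a double bond. On the right-hand side of each stand an open chain running C3, C9, C4, C8, with the phenyl group on its end atom C8, and sulfur dioxide, which is S7 with its two oxygen atoms. The bonds that are gone are the same in both: C8-S7 and C3-S7 break, and the ring no longer exists. No new bond joins atoms that are unconnected on the left-hand side. C9-C3 rises to a double bond, C8-C4 rises to a double bond, and C4-C9 drops to a single bond. The one group that is changed stands on C9: a formyl group in the formyl member, a trifluoroacetyl group in the trifluoroacetyl member. Each is joined to C9 through its carbonyl carbon. C9 is itself an atom whose bonds change. On the left-hand side it is a ring atom, neighbour of C3 and C4, and two bonds from S7 by way of C3; on the right-hand side it stands inside the diene chain, next to the end atom C3.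

In the solvent model no structure is relaxed again: reactants and products stand as optimised in the gas phase; what is compared throughout is the electronic reaction energy at B3LYP-D3(BJ)/def2-SVP; both reaction energies are defined alike: the difference between the separate, relaxed molecules of the two sides, with the left-hand side subtracted; a difference of 1.0 kcal/mol or less is too close to call; above that, the lower reaction energy is the more negative or less positive one.

In the gas phase, 5.5 kcal/mol is computed as the reaction energy of the formyl member, 7.5 kcal/mol as that of the trifluoroacetyl member; the formyl member's reaction energy is the lower of the two, by 2.0 kcal/mol.

In a conductor-like polarizable continuum model of toluene the reaction energy of the formyl member is 7.3 kcal/mol and that of the trifluoroacetyl member 9.1 kcal/mol; the two differ by 1.8 kcal/mol, with the formyl member the lower.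

Subtracting the formyl member's reaction energy from the trifluoroacetyl member's gives the energy of a formal exchange: the trifluoroacetyl member's reaction forwards, the formyl member's backwards.

Putting the conductor-like model of toluene in place of the gas phase shifts the formyl member's reaction energy by +1.8 kcal/mol and the trifluoroacetyl member's by +1.6 kcal/mol: the difference goes from +2.0 kcal/mol to +1.8 kcal/mol, a change of 0.2 kcal/mol.

For 365 pairs from 285 reactions of the class, 0.2 kcal/mol is the median size of a difference's change, 1.7 kcal/mol that of a reaction energy's shift; in eight pairs out of ten the change is 0.5 kcal/mol or less; a lower member can be named in the gas phase in 269 pairs: in the conductor-like model of toluene the same member is lower in 262, the other in none, and the call is too close in 7; that count includes this pair.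

If the pair is a new one of this class, take the difference as it stands in the gas phase and use that value in the conductor-like model of toluene: eight pairs out of ten stay within 0.5 kcal/mol; in 262 of the 269 ranked pairs the lower member stays the same; for a single reaction energy the median shift is 1.7 kcal/mol, two times the difference's 0.2 kcal/mol or more; the accuracy of the continuum model is not what these counts test.

For this pair the rule is off by 0.2 kcal/mol, a miss within the 0.5 kcal/mol that covers eight pairs in ten; in the gas phase as in the conductor-like model of toluene, the lower reaction energy belongs to the formyl member.

How often such an estimate holds was counted on some computed cases of the class; for further cases it may hold less often.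

On the same geometries the more reliable ωB97M-V/def2-TZVP gives gas-phase reaction energies of +15.5 kcal/mol for the formyl member and +17.1 kcal/mol for the trifluoroacetyl member.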